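Take `N#CC[N:8]=[N+:5]=[N-:1].FC(F)C[C:9]#[CH:2]>>N#CC[n:8]1[n:5][n:1][cH:2][c:9]1CC(F)F`: the bonds you have to make are N8-C9 and N1-C2. Nothing leaves, and every atom of the two partners ends up in the product `N#CC[n:8]1[n:5][n:1][cH:2][c:9]1CC(F)F`. That product carries a ring of five atoms, three nitrogens and two carbons. Read it round: N5 stands between N8 and N1, and C2 and C9 come from the triple bond of `C#CCC(F)F`.

Now the one change. One reaction uses the azide `N#CC[N:8]=[N+:5]=[N-:1]`, with a cyanomethyl group on N8. The other uses `[N-:1]=[N+:5]=[N:8]c1ccc(C(F)(F)F)cc1`, with a 4-(trifluoromethyl)phenyl group on N8, and the alkyne stays as it was. Where does the change sit, then? Directly on a reacting atom: N8 gains a bond to C9 in this step, and the group is attached to that very atom. That leaves you with three questions. Does the barrier move when you swap the group? Do the two new bonds respond at the transition state? And where does each reaction end?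

Start with the energies. The setting, unless another is named: electronic energy, ωB97M-V/def2-TZVP//B3LYP-D3(BJ)/def2-SVP, the gas phase, with a barrier measured from the complex of the two partners. Set the two members side by side, and from the cyanomethyl member to the 4-(trifluoromethyl)phenyl member the barrier in electronic energy above the complex of the two partners at ωB97M-V/def2-TZVP//B3LYP-D3(BJ)/def2-SVP in the gas phase goes up by 2.1 kcal/mol, from 23.6 kcal/mol to 25.7 kcal/mol.

Now open up each transition state. Charges are IAO charges and bond orders are Wiberg bond orders in the IAO basis, at B3LYP-D3(BJ)/def2-SVP. How far along the path does each one lie? The transition state is early in both members. The group stands on N8. The bond to ask about next is N8-C9, and then N1-C2, at the other end of the azide. How has each of them come along in the two members, and what do the charges on the reacting atoms do? The two members are about the same in the share of its change in bond order that N8-C9 has made, the share of its change in bond order that N1-C2 has made, the charge on N1, the charge on C9 and the charge on C2, all at the transition state. And inside the cyanomethyl member, how do the two new bonds stand against each other? At the transition state of the cyanomethyl member, N1-C2 and N8-C9 are about equally far along.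

What about N8 itself, the atom that carries the changed group? In the calculation, the charge on N8 at the transition state of the 4-(trifluoromethyl)phenyl member, -0.19 e, is more positive than that at the transition state of the cyanomethyl member, -0.22 e.

Where does each reaction end? Here you compare the two products with their starting complexes: the reaction energy in electronic energy between the minima at the two ends of the path at ωB97M-V/def2-TZVP//B3LYP-D3(BJ)/def2-SVP in the gas phase for the 4-(trifluoromethyl)phenyl member, -64.2 kcal/mol, is higher than that for the cyanomethyl member, -69.8 kcal/mol.

One question remains: how far does the effect on the barrier hang on the level of theory? Here you have a barrier for the cyanomethyl member of 19.0 kcal/mol in electronic energy above the complex of the two partners at B3LYP-D3(BJ)/def2-SVP in the gas phase. Beside it stands a barrier for the 4-(trifluoromethyl)phenyl member of 20.7 kcal/mol in electronic energy above the complex of the two partners at B3LYP-D3(BJ)/def2-SVP in the gas phase.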